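Two bonds have to break in `C[n:6]1[n:9][n:3][c:1](-c2ccccc2-c2cccc(F)c2)[n:4]1>>C[N-:6][N+:4]#[C:1]c1ccccc1-c1cccc(F)c1.[N:9]#[N:3]`, C1-N3 and N6-N9, and the drawing shows no bond forming between atoms that were unbonded in the reactant. As drawn, from left to right, this step is a loss of dinitrogen from a 2-substituted tetrazole to a nitrile imine. The left side is one molecule, `C[n:6]1[n:9][n:3][c:1](-c2ccccc2-c2cccc(F)c2)[n:4]1`, built on a five-membered ring of four nitrogen atoms and one carbon atom. The right side holds two molecules: the nitrile imine `C[N-:6][N+:4]#[C:1]c1ccccc1-c1cccc(F)c1`, an open chain at the former ring atoms, and dinitrogen, `[N:9]#[N:3]`. With C1-N3 broken, C1 stays bonded to N4, and C1-N4 is drawn as a triple bond in the nitrile imine. With N6-N9 broken as well, N9 and N3 belong to a separate molecule, and N9-N3 is the triple bond of dinitrogen. Formal charges appear in the nitrile imine alone: N4 is drawn with a positive charge and N6 with a negative one, while every atom of the tetrazole is drawn neutral. A methyl group stands on N6. On C1 stands a phenyl ring; the ortho position of that ring bears a second phenyl ring, which carries a fluorine atom meta to the bond between the two rings.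

For both reaction energies the reactant side's energy is taken off the product side's: a difference between the separate, relaxed molecules of the two sides; a single level serves throughout, B3LYP-D3(BJ)/def2-SVP in the gas phase, for geometries and harmonic frequencies too; in this class one molecule becomes two. This step's reaction energy is 23.7 kcal/mol in electronic energy and 18.7 kcal/mol with zero-point energy: a correction of -5.0 kcal/mol. Splitting one molecule into two turns some vibrations into free motion; each vibration holds zero-point energy even at absolute zero, and the product side carries less of that energy. Across all classes, over 8,144 computed steps in which one molecule becomes two (none larger than 24 non-hydrogen atoms), around a median of -3.8 kcal/mol, four in five of the corrections lie from -5.0 kcal/mol to -2.4 kcal/mol; where no class is known, take 3.8 kcal/mol off the electronic reaction energy and keep a margin of 1.4 kcal/mol. -5.2 kcal/mol is the median correction of 274 counted steps of this one class; four in five of them lie from -5.4 kcal/mol to -4.8 kcal/mol; the step told here stands inside that range. For a further step of the class: take 5.2 kcal/mol off its electronic reaction energy to obtain the one with zero-point energy; margin 0.4 kcal/mol (how far that range reaches from its median); such a margin covers the correction alone and says nothing of how accurate either reaction energy is. The coarser rule, worked on this step, gives 19.9 kcal/mol where the calculation has 18.7 kcal/mol: 1.2 kcal/mol apart, inside the coarser rule's margin of 1.4 kcal/mol. With the class known, 23.7 kcal/mol less 5.2 kcal/mol comes to 18.5 kcal/mol, which leaves 0.2 kcal/mol to the computed 18.7 kcal/mol, inside the class's margin of 0.4 kcal/mol; of the two the class's rule lands nearer.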